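How high is the barrier for this step? Start with the drawing: `Cc1ccccc1-c1ccsc1[CH:4]=[O:1].[RuH2:6]<-1<-2(<-[C-]#[O+])<-[NH:5](CC[P]1(C(C)C)C(C)C)CC[P]2(C(C)C)C(C)C>>Cc1ccccc1-c1ccsc1[CH2:4][O-:1].[RuH+:6]<-1<-2(<-[P](CC[NH:5]1CC[P]2(C(C)C)C(C)C)(C(C)C)C(C)C)<-[C-]#[O+]`. The step is a hydride transfer from ruthenium to a carbonyl carbon, which gives an ion pair. The two molecules make up a single complex at the start. The source of coordinates and energies is a neural network potential named OrbMol v2. In the starting complex Ru6 carries carbon monoxide and an amine pincer with two diisopropylphosphino arms. Beside H6 the metal carries a second hydride, and N5, bonded to Ru6, carries H5. The aldehyde carbon C4 carries O1 and sits on a thiophene ring, whose neighbouring ring carbon bears a tolyl group. This is one step of the cycle, from a complex treated as formed. As the drawing has it, C4-H6 forms while Ru6-H6 breaks.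

The forecaster saw the structures, the type of step, the method and a remark on the start, and no number. The forecaster reasoned that the other hydride, lying across the metal from H6, left the Ru6-H6 bond long, weak and rich in electrons, while carbon monoxide and the phosphino arms let the metal accept a positive charge. It judged that the isopropyl groups mainly shaped the pocket without blocking an outer-sphere approach. It expected N5-H5 to hydrogen-bond to O1 as C4 approached H6, stabilising the growing alkoxide charge and making charge separation tolerable in the gas phase. It reasoned that conjugation with the thiophene and some hindrance from the tolyl group left C4 a little less electrophilic than in a simple aliphatic aldehyde, though still reactive. It expected a low barrier, since little beyond bond stretching and pyramidalisation at C4 was needed. It weighed the cost of separating charge and losing the carbonyl conjugation against the new carbon-hydrogen bond, the relief of the opposed hydrides, the strong hydrogen bond and the attraction between the ions, and it judged the step slightly downhill. It placed the saddle point early to central, with the forming bond still long and the breaking bond only modestly stretched.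

Now to the calculation. OrbMol v2 aims to copy ωB97M-V/def2-TZVPD; a small network trained at this level on like steps corrected the electronic energies. The electronic energies contain no zero-point energy, and a hydrogen moves in this step. The zero is the starting minimum, with gas-phase electronic energy. The step needs a climb of 7.1 kcal/mol to the saddle point. The barrier counts from a single conformer and arrangement of the partners, and a lower one may exist. The guess for the barrier, 7.0 kcal/mol, lay 0.1 kcal/mol too low. The second minimum sits 2.1 kcal/mol above the first. On end minus start the forecaster said -2.0 kcal/mol, which is 4.1 kcal/mol too low. That leaves a return barrier of 5.0 kcal/mol.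

C4-H6 comes to 1.62 Å in the transition structure. For C4-H6 in the transition structure the guess was 1.70 Å, 0.08 Å too long. At the saddle point Ru6-H6 measures 1.78 Å. On Ru6-H6 at the transition state the forecaster gave 1.84 Å, which is 0.06 Å too long. At the transition state O1···H5 measures 1.89 Å, and N5-H5 is 1.03 Å in the transition structure. O1-C4 measures 1.25 Å at the saddle, and Ru6-N5 is 2.18 Å at the saddle. At the saddle point the angle Ru6-H6-C4 comes to 138°, and the angle N5-H5-O1 measures 147° at the saddle point. At the end H6 still bridges to Ru6, a contact that is not drawn. At the end H5 is still on N5 and holds O1, and the two ions lie together as a pair. No bond lengths are given for the start and the end, as too few were checked.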